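In `CC(C)(C)/[CH:7]=[CH:5]\[CH2:3][O:4][CH:9]=[CH2:6]>>CC(C)(C)[C@H:7]([CH2:6][CH:9]=[O:4])[CH:5]=[CH2:3]`, the bond to be made is C6-C7 and the bond to be broken is O4-C3. The step drawn here, read from left to right, is a Claisen-type [3,3]-sigmatropic rearrangement of an allyl vinyl or allyl aryl ether, sulfide or amine. The reactant, `[CH2:6]=[CH:9][O:4][CH2:3]/[CH:5]=[CH:7]\C(C)(C)C`, is an ether in which O4 joins the methylene carbon C3 of the allyl part to C9 of the vinyl part. C9 carries one hydrogen and is double-bonded to the terminal methylene carbon C6. On the allyl side, C3 is bonded to C5, and C5 is double-bonded to C7. That double bond is drawn cis, with C3 and a tert-butyl group on the same side. C7 bears the tert-butyl group and one hydrogen. The product, `[CH2:3]=[CH:5][C@@H:7]([CH2:6][CH:9]=[O:4])C(C)(C)C`, is an open-chain aldehyde that carries a terminal vinyl group. C9-O4 rises to a double bond, and C9 is the aldehyde carbon of the product. C6-C9 drops to a single bond, and C6 is a methylene group between C9 and C7. C5-C7 drops to a single bond and C3-C5 rises to a double bond, with C3 as the terminal methylene carbon of the vinyl group. In the product, C7 is bonded to hydrogen, the tert-butyl group, C5 and C6, and it is drawn as a stereocentre of one configuration. Both levels are run on one set of geometries, from B3LYP-D3(BJ)/def2-SVP; electronic energies in the gas phase are used throughout; reaction energies are differences between the reactant and the product, each at its lowest located minimum. From M06-2X/def2-TZVP to ωB97M-V/def2-TZVP this step's reaction energy goes from -15.6 kcal/mol to -18.2 kcal/mol: the reaction energy shifts by -2.6 kcal/mol. In this class, with 2,197 steps counted, the median shift is -2.6 kcal/mol and eight of ten fall between -3.4 kcal/mol and -1.4 kcal/mol; among those counted, this step lies inside that span. As to a further step of the class, the class's rule gives that step's reaction energy at ωB97M-V/def2-TZVP as the one at M06-2X/def2-TZVP less 2.6 kcal/mol; 1.2 kcal/mol is the margin, that span's farthest reach from its median; that margin is on the change of level alone. On this step -15.6 kcal/mol less 2.6 kcal/mol gives -18.2 kcal/mol, which is the value computed at ωB97M-V/def2-TZVP to the tenth.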